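`CO[C:9]([O:4][C@H:7](c1cccc(Cl)c1)[CH:5]=[CH2:8])=[CH2:2]`

The forecaster thought at once of the methoxy group on C9. The step in question is `CO[C:9]([O:4][C@H:7](c1cccc(Cl)c1)[CH:5]=[CH2:8])=[CH2:2]>>CO[C:9](=[O:4])[CH2:2][CH2:8]/[CH:5]=[CH:7]/c1cccc(Cl)c1`. The step drawn here, read from left to right, is a Claisen-type [3,3]-sigmatropic rearrangement of an allyl vinyl or allyl aryl ether, sulfide or amine. Read off the drawing, C9 of the reactant carries that methoxy group, is bonded to O4 and is joined by a double bond to the methylene end C2. O4 is bonded in turn to C7, which bears the meta-chlorophenyl group and the vinyl unit. In that unit, C5 is joined by a double bond to the methylene end C8. The atoms O4, C9 and C2 on one side and C7, C5 and C8 on the other make up two arms of three atoms, linked through O4-C7 in the reactant and through C2-C8 in the product. C2-C8 forms and O4-C7 breaks. C9-O4 rises to a double bond, and C7-C5 rises to a double bond too. C2-C9 drops to a single bond, and C5-C8 drops to a single bond. The product carries an ester group on C9 and an alkene between C5 and C7, next to the aryl ring.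

The forecaster reasoned that the methoxy group would push electron density into the unit around C9. It reasoned that C9 would then carry positive charge more easily, and that O4-C7 would loosen ahead of the formation of C2-C8. The forecaster argued that the meta-chlorophenyl group on C7 would help from the other side. That group should stabilize the allyl-cation-like character that would develop over C7, C5 and C8 as the bond to oxygen broke. The forecaster expected both effects to lower the barrier against a bare allyl vinyl ether. It expected the breaking O4-C7 to be stretched at the transition state and the forming C2-C8 to be still long. From these two effects the forecaster inferred a figure for the barrier and a figure for each of the two lengths. The forecaster judged that the transition state would be neither clearly reactant-like nor product-like but central.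

In the optimised saddle point the reacting atoms form a ring of six atoms in the chair shape. That structure has a single imaginary frequency of 407i cm-1. Take the forming bond. Its final value is C2-C8 at 1.54 Å at the product end of the path, and the saddle point has C2-C8 at 2.63 Å at the transition state. The forecast of 2.36 Å for C2-C8 came out 0.27 Å too short. The breaking bond begins with O4-C7 at 1.44 Å at the reactant end of the path, and the saddle point has O4-C7 at 1.87 Å at the transition state. The forecast of 2.02 Å for O4-C7 came out 0.15 Å too long, which counts as a hit.

The height of this saddle point is the next question. Here the level is ωB97M-V/def2-TZVP//B3LYP-D3(BJ)/def2-SVP in the gas phase and the energies are given in electronic energy, unless something else is named; a barrier is counted from the reactant at its lowest located minimum. With the saddle point and the minima on both sides kept as optimised at B3LYP-D3(BJ)/def2-SVP, the barrier in electronic energy above the reactant at its lowest located minimum in the gas phase comes to 17.2 kcal/mol at B3LYP-D3(BJ)/def2-SVP, 23.3 kcal/mol at M06-2X/6-311+G(d,p), 23.4 kcal/mol at M06-2X/6-31G(d), 23.6 kcal/mol at M06-2X/def2-TZVP and 22.9 kcal/mol at ωB97M-V/def2-TZVP. The blind forecast of 23.5 kcal/mol for the barrier in electronic energy above the reactant at its lowest located minimum at ωB97M-V/def2-TZVP//B3LYP-D3(BJ)/def2-SVP in the gas phase came out 0.6 kcal/mol too high, which counts as a hit. Going from the gas phase to a conductor-like polarizable continuum model of acetonitrile at B3LYP-D3(BJ)/def2-SVP, in electronic energy, lowers the barrier, counted from the reactant at its lowest located minimum, by 1.3 kcal/mol. Going from the gas phase to a conductor-like polarizable continuum model of toluene at B3LYP-D3(BJ)/def2-SVP, in electronic energy, moves the barrier, counted from the reactant at its lowest located minimum, by 0.7 kcal/mol, which counts as about the same. For the whole step, the calculation has a -38.0 kcal/mol reaction energy in electronic energy between the separate, relaxed molecules of the two sides at ωB97M-V/def2-TZVP//B3LYP-D3(BJ)/def2-SVP in the gas phase.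

How far have the bonds come at the saddle point? By bond order is meant the Wiberg bond order in the IAO basis, by charge the IAO charge, at B3LYP-D3(BJ)/def2-SVP. The two bonds drawn as forming and breaking show a C2-C8 bond order of 0.19 at the transition state and an O4-C7 bond order of 0.47. On the arm with O4, C9 and C2 the optimised structure has a C9-O4 bond order of 1.29 and a C2-C9 bond order of 1.54. On the arm with C7, C5 and C8 it has a C7-C5 bond order of 1.24 and a C5-C8 bond order of 1.69. The motion across the saddle point can be read from the imaginary mode: O4-C7 makes up 74% of the stretching of the two forming and breaking bonds in the imaginary mode, and C2-C8 makes up 26% of the stretching of the two forming and breaking bonds in the imaginary mode. Along the path the bonds change in one stage, and along the path O4-C7 changes before C2-C8. O4-C7 is further along than C2-C8 at the transition state. In terms of progress, C2-C8 has covered 19% of the way to its product bond order at the transition state, and O4-C7 has covered 49% of the way to its product bond order. On average the two forming and breaking bonds stand at 34% of their change in bond order, with a synchronicity of 0.57 at the transition state. The blind forecast that the transition state would be central does not hold: this is an early transition state.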